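`O=[N+]([O-])c1cccc(-[c:9]2[o:3][c:4](=O)[s:1][n:7]2)c1`

Take four bonds, C9-O3, S1-C4, C9-N7 and C4-O3, and read them in this reaction: `O=[N+]([O-])c1cccc(-[c:9]2[o:3][c:4](=O)[s:1][n:7]2)c1>>O=[C:4]=[O:3].O=[N+]([O-])c1cccc([C:9]#[N+:7][S-:1])c1`. The step drawn here, read from left to right, is a loss of carbon dioxide from a 1,3,4-oxathiazol-2-one to a nitrile sulfide.

What is the reactant? Walk round its five-membered ring: C9, O3, C4, S1, N7, and back to C9. That gives you two carbons, one oxygen, one sulfur and one nitrogen in the ring. C4 stands between O3 and S1 and carries a carbonyl oxygen outside the ring. C9 stands between O3 and N7 and bears a benzene ring, and on that benzene ring a nitro group stands meta to the carbon joined to C9. And S1 and N7? Each has its two ring neighbours and nothing else: neither carries a hydrogen or a substituent.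

Which bonds have to go? Two bonds break, C9-O3 and S1-C4. Both are ring bonds, so the ring is cut in two places and one molecule becomes two. Does any bond form between atoms that were apart? Look at the list again: none of the four bonds joins such a pair. The other two bonds are already there and change their order.

What do you have on the right? One fragment holds C4, O3 and the carbonyl oxygen: C4-O3 rises to a double bond, and the fragment is carbon dioxide. The other fragment holds C9, N7 and S1 in an open chain. C9-N7, a double bond in the ring as drawn, is a triple bond here. N7 now bears a formal positive charge, and S1, the end of the chain, bears a formal negative charge and is bonded to N7 alone.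

Both barriers count from the reactant at its lowest located minimum, at B3LYP-D3(BJ)/def2-SVP, with geometries and harmonic frequencies of that level, as an ideal gas at 298.15 K and 1 atm; in this class one molecule passes through the saddle point. The Gibbs free energy of activation is the electronic barrier plus the changes in zero-point energy and thermal enthalpy, plus the entropy term, which is minus the temperature times the change in entropy. In electronic energy 35.2 kcal/mol, in free energy 31.9 kcal/mol: this reaction's correction comes to -3.3 kcal/mol. One molecule keeps its translation and nearly all its rotation: the entropy term alone comes to -1.7 kcal/mol. In the 197 reactions counted for this class the median correction is -3.4 kcal/mol, four in five from -4.0 kcal/mol to -2.9 kcal/mol; here it lies inside that range. Taking 3.4 kcal/mol off the electronic barrier of each of these reactions gave the one in free energy to within 0.6 kcal/mol in at least four cases in five: the margin to keep. Here: 31.8 kcal/mol with the median correction, 31.9 kcal/mol by the calculation: 0.1 kcal/mol apart, inside the margin. With the geometries unchanged, a better level, ωB97M-V/def2-TZVP, gives this step an electronic barrier of 43.3 kcal/mol.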